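Before any number, I look at the drawing. The starting material is a six-membered lactone, `N#CC[C:1]1=[CH:4][CH2:5][C:6](=O)[O:8][C@@H:2]1c1ccccc1`. It carries a phenyl group on C2, the carbon that also holds the ring oxygen O8. Its neighbour C1 carries a cyanomethyl group and a double bond to C4. Then comes C5, a plain methylene, and C5 is tied to C6, the carbonyl carbon, which is joined to O8. The second starting material, `N#CC[C:1]1=[CH:4][CH2:5][C:6](=O)[O:8][C@H:2]1c1ccccc1`, has the same atoms in the same order, with the hydrogen and the phenyl group at C2 drawn the other way round. That stereocentre is the one difference between the two drawings. They are mirror images, and either enantiomer can take either of the paths that follow.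

Two paths start here, and they break the same bonds. The Z-alkene path runs `N#CC[C:1]1=[CH:4][CH2:5][C:6](=O)[O:8][C@@H:2]1c1ccccc1>>N#CC/[C:1]([CH:4]=[CH2:5])=[CH:2]/c1ccccc1.O=[C:6]=[O:8]`, and the E-alkene path runs `N#CC[C:1]1=[CH:4][CH2:5][C:6](=O)[O:8][C@H:2]1c1ccccc1>>N#CC/[C:1]([CH:4]=[CH2:5])=[CH:2]\c1ccccc1.O=[C:6]=[O:8]`. In each, C5-C6 breaks and C2-O8 breaks, and carbon dioxide leaves with C6 and both its oxygens. O8-C6 rises to a double bond. C1-C2 rises to a double bond, C5-C4 rises to a double bond, and C4-C1 drops to a single bond. The cyano group takes no part, and the phenyl group stays on C2 of what is now a diene with a vinyl end. The two dienes have the same connections and differ in the arrangement across C1-C2. That arrangement gives each path its name: `C=C/C(=C\c1ccccc1)CC#N` for the Z-alkene and `C=C/C(=C/c1ccccc1)CC#N` for the E-alkene.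

From the structures, the forecaster mistakenly reasoned that the phenyl group on C2 would point outward on the Z-alkene path and inward on the E-alkene path (it is the reverse, since the Z-alkene has the phenyl group cis to the vinyl group). An inward phenyl group would run into a hydrogen on C5, and it could not lie flat with the new double bond. An outward phenyl group would be free and would already line up with the new double bond. The forecaster expected that the Z-alkene path would have the lower barrier, and it guessed a size for the gap.

The level is ωB97M-V/def2-TZVP//B3LYP-D3(BJ)/def2-SVP in the gas phase and the energies are given in electronic energy, unless something else is named; a barrier is counted from the reactant at its lowest located minimum. The blind forecast that the Z-alkene path would have the lower barrier does not hold: the barrier in electronic energy above the reactant at its lowest located minimum at ωB97M-V/def2-TZVP//B3LYP-D3(BJ)/def2-SVP in the gas phase on the E-alkene path, 42.7 kcal/mol, is lower than that on the Z-alkene path, 49.0 kcal/mol. On the size of the gap, the blind forecast of 3.0 kcal/mol for the gap by which the Z-alkene path would lie below the other, both barriers taken in electronic energy above the reactant at its lowest located minimum at ωB97M-V/def2-TZVP//B3LYP-D3(BJ)/def2-SVP in the gas phase, came out 9.3 kcal/mol too large.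

Now the saddle points, one path at a time, and I start with the two breaking bonds. The optimised structure shows C5-C6 at 1.80 Å and C2-O8 at 2.25 Å at the Z-alkene transition state. How far each has changed is a question of bond order, and the bond orders are of Wiberg's kind, in the IAO basis, at B3LYP-D3(BJ)/def2-SVP. C5-C6 has made 40% of its change in bond order at the Z-alkene transition state, and C2-O8 has made 75% of its change in bond order. C2-O8 is further along than C5-C6 at the Z-alkene transition state.

Now the other path, with the same two bonds. Its saddle point has C5-C6 at 1.75 Å and C2-O8 at 2.20 Å at the E-alkene transition state. C5-C6 has made 34% of its change in bond order, and C2-O8 has made 72% of its change in bond order. At the E-alkene transition state, C5-C6 is less advanced than C2-O8.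

Back to the energies: the E-alkene path is favoured over the Z-alkene path, of the paths computed. The barrier in electronic energy above the reactant at its lowest located minimum at ωB97M-V/def2-TZVP//B3LYP-D3(BJ)/def2-SVP in the gas phase of the E-alkene path lies 6.3 kcal/mol below that of the Z-alkene path.

What sets the two saddle points apart? Start with the carbon-carbon bond that breaks: C5-C6 at the E-alkene transition state, 1.75 Å, is shorter than that bond at the Z-alkene transition state, 1.80 Å, and the share of its change in bond order that C5-C6 has made at the E-alkene transition state, 34%, is smaller than that at the Z-alkene transition state, 40%. The carbon-oxygen bond comes next: C2-O8 at the E-alkene transition state, 2.20 Å, is shorter than that bond at the Z-alkene transition state, 2.25 Å, and the share of its change in bond order that C2-O8 has made at the Z-alkene transition state, 75%, and that at the E-alkene transition state, 72%, are about the same. As to where each saddle point stands along its path, the transition state is central in both paths. For the products, the reaction energy in electronic energy between the separate, relaxed molecules of the two sides at ωB97M-V/def2-TZVP//B3LYP-D3(BJ)/def2-SVP in the gas phase on the Z-alkene path, 2.2 kcal/mol, is higher than that on the E-alkene path, 0.9 kcal/mol. Finally, the barrier in electronic energy above the reactant at its lowest located minimum at B3LYP-D3(BJ)/def2-SVP in the gas phase on the E-alkene path, 35.4 kcal/mol, is lower than that on the Z-alkene path, 41.0 kcal/mol.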